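`CN(C)C(=O)[CH:6]=[N+:2]=[N-:8].c1coc([C:1]#[CH:7])n1>>CN(C)C(=O)[C@@H:6]1[N:2]=[N:8][C:1](c2ncco2)=[CH:7]1`

`C[CH:6]=[N+:2]=[N-:8].c1coc([C:1]#[CH:7])n1>>C[C@H:6]1[N:2]=[N:8][C:1](c2ncco2)=[CH:7]1`

The two reactions drawn here belong to one class: read from left to right, each is a 1,3-dipolar cycloaddition of a diazo compound to an alkyne.

The alkyne is the same in the dimethylcarbamoyl member and the methyl member: an oxazole ring whose carbon between oxygen and nitrogen carries an ethynyl group, with C1 attached to the ring and C7 as the terminal carbon bearing hydrogen. The diazo unit is also common to both. C6, bearing one hydrogen, is double-bonded to N2, which carries the formal positive charge, and N2 is double-bonded to N8, which carries the formal negative charge. Two bonds form in each reaction, C6-C7 and N8-C1, and no connection between atoms is lost. C6-N2 drops to a single bond, and the triple bond C7-C1 becomes a double bond. One group differs, and it stands on C6, an atom that gains a bond. In the dimethylcarbamoyl member, C6 carries a carbonyl carbon that bears an oxygen and a dimethylamino nitrogen, which makes the diazo partner a diazoacetamide. In the methyl member, C6 carries a methyl group, which makes the diazo partner diazoethane. Each product is a neutral five-membered ring of three carbons and two nitrogens, running C6, N2, N8, C1, C7, with double bonds at N2-N8 and C1-C7. In it, C6 holds hydrogen and the varied group, and C1 holds the oxazole ring.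

Two barriers that lie 1.0 kcal/mol or less apart count as too close to call; the kind of energy and the medium stay the same throughout: electronic energy, in the gas phase; one set of geometries, from B3LYP-D3(BJ)/def2-SVP, serves both levels; a barrier means, for both members, the height above the separated molecules.

The barriers at B3LYP-D3(BJ)/def2-SVP are 13.2 kcal/mol for the dimethylcarbamoyl member and 8.3 kcal/mol for the methyl member, a gap of 4.9 kcal/mol with the methyl member as the lower.

At ωB97M-V/def2-TZVP, the dimethylcarbamoyl member has a barrier of 18.4 kcal/mol and the methyl member one of 11.6 kcal/mol; the gap is 6.8 kcal/mol, and the lower barrier is the methyl member's.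

From B3LYP-D3(BJ)/def2-SVP to ωB97M-V/def2-TZVP the dimethylcarbamoyl member's barrier moves by +5.2 kcal/mol and the methyl member's by +3.3 kcal/mol; the gap, the methyl member's barrier less the dimethylcarbamoyl member's, goes from -4.9 kcal/mol to -6.8 kcal/mol: a move of 1.9 kcal/mol.

Over 327 counted pairs, made of 313 reactions of this class, 3.5 kcal/mol is the median size of a barrier's move and 0.4 kcal/mol that of a gap's; eight of ten gaps move by 1.1 kcal/mol or less; counted over the 226 pairs whose gap is called at B3LYP-D3(BJ)/def2-SVP: the same order at ωB97M-V/def2-TZVP in 209, the other order in 4, too close to call in 13; this pair is among those counted.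

For a further pair of this class, take the gap at B3LYP-D3(BJ)/def2-SVP as the estimate of the gap at ωB97M-V/def2-TZVP, usually to within 1.1 kcal/mol; a single barrier is another matter: its median move, 3.5 kcal/mol, is at least twice the gap's, 0.4 kcal/mol; these numbers leave aside how near either level comes to the truth.

With 1.9 kcal/mol, the move of this pair's gap lies beyond the 1.1 kcal/mol that eight of ten keep; and the order stands: the lower barrier is the methyl member's at B3LYP-D3(BJ)/def2-SVP and at ωB97M-V/def2-TZVP.

How often such an estimate holds was counted on some computed cases of the class; for further cases it may hold less often.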